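Let us start at the board with what is drawn: `[CH:8]#[N+:5][S-:6].C/[CH:7]=[N:3]/c1ccccc1>>C[C@H:7]1[S:6][N:5]=[CH:8][N:3]1c1ccccc1`. Partner A is `[CH:8]#[N+:5][S-:6]`, which bears N5, S6 and C8, and partner B is `C/[CH:7]=[N:3]/c1ccccc1`, which bears N3 and C7. On partner A, C8 carries a hydrogen and is tied through N5 to the terminal sulfur S6. On partner B, C7 carries a methyl group and a hydrogen, and N3 carries the phenyl ring. As drawn, from left to right, this step is a 1,3-dipolar cycloaddition of a nitrile sulfide to an imine. Two bonds form, C8-N3 and S6-C7, while C8-N5 drops from a triple to a double bond and N3-C7 drops to a single bond. The product as drawn holds a five-membered ring, with the methyl group on the carbon next to sulfur and the phenyl ring on the nitrogen between the two carbons.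

We have several questions for the calculation. How far apart do the reacting ends stand at the saddle point, and how far has each bond come there? Which partner gives electrons? What does it cost to bend each partner into shape? How high is the climb, and where does the step end?

We take the geometry to begin with. The optimised saddle point has a single imaginary frequency of 318i cm-1, and its reacting ends stand at 2.02 Å for C8-N3 and 2.89 Å for S6-C7 at the transition state. For scale, the path ends with a C8-N3 distance of 1.39 Å at the product end of the path and an S6-C7 distance of 1.87 Å. Charges are IAO charges and bond orders are Wiberg bond orders in the IAO basis, at B3LYP-D3(BJ)/def2-SVP. The two new bonds show a C8-N3 bond order of 0.34 at the transition state and an S6-C7 bond order of 0.19. The two multiple bonds of the partners stand at a C8-N5 bond order of 2.25 and an N3-C7 bond order of 1.66. The two forming bonds have made 24% of their change in bond order on average. The saddle point is early.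

Now to the electrons. In the calculation, partner B has given up 0.09 e of charge at the transition state, and partner A has taken up 0.09 e of charge at the transition state.

Energies come next. Unless something else is named, an energy here is a free energy (low modes after Grimme, 1 M) at ωB97M-V/def2-TZVP on geometries from B3LYP-D3(BJ)/def2-SVP in the gas phase, and a barrier is counted from the complex of the two partners. For the cost of bending the partners, the calculation finds that the electronic distortion energy of partner A at B3LYP-D3(BJ)/def2-SVP in the gas phase, 14.3 kcal/mol, is larger than that of partner B, 2.1 kcal/mol. Between the two bent partners, we then read an electronic interaction energy of -17.6 kcal/mol between the two distorted partners at the transition state at B3LYP-D3(BJ)/def2-SVP in the gas phase. For the climb itself, the calculation gives a barrier in free energy (low modes after Grimme, 1 M) above the complex of the two partners at ωB97M-V/def2-TZVP//B3LYP-D3(BJ)/def2-SVP in the gas phase that comes to 12.8 kcal/mol. At the close of the step, with the ring made, the computed path has a reaction energy in free energy (low modes after Grimme, 1 M) between the minima at the two ends of the path at ωB97M-V/def2-TZVP//B3LYP-D3(BJ)/def2-SVP in the gas phase that comes to -34.9 kcal/mol.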